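How does this open-chain aldehyde close into two rings, and how high is the climb on the way?

Take the step as drawn: `O=C[C:9](/[CH:2]=[CH:8]/COC[CH:1]=[CH2:6])=[CH2:5]>>O=C[C:9]1=[CH:2][C@H:8]2COC[C@@H:1]2[CH2:6][CH2:5]1`. Let us read off what sits on the reacting atoms. The aldehyde group stands on C9, which is double-bonded to the methylene end C5 and singly bonded to C2. C2 and C8 share a double bond. On C8 hangs a tether of a methylene group, the ether oxygen and another methylene group, and it runs to C1. C1 is double-bonded to the terminal carbon C6.

Two bonds form, C8-C1 and C5-C6. C2-C9 rises to a double bond. C8-C2 drops to a single bond, C9-C5 drops to a single bond, and C1-C6 drops to a single bond. The drawn product has a five-membered ring holding the ether oxygen, fused to a six-membered ring that still carries the aldehyde group.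

As drawn, from left to right, this step is an intramolecular Diels-Alder reaction.

Now, what might one foresee from the structures alone? The forecaster reasoned that the short tether would favour C8-C1, and it expected the aldehyde's pull on the diene to suit that bond too, probably mistakenly, since that pull makes C5, not C8, the more electrophilic end. It concluded that C8-C1 would change before C5-C6. The forecaster argued that the unactivated alkene should push the barrier up, and that the tether and the aldehyde should pull it down. The forecaster pictured a central transition state, and it expected the path to run in one stage.

Two conventions come next. Unless the sentence names something else, read every energy as electronic energy at B3LYP-D3(BJ)/def2-SVP in the gas phase and every barrier as measured from the minimum at the reactant end of the path. Charges are IAO charges and bond orders are Wiberg bond orders in the IAO basis.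

Begin on the path with the two bonds that form, C8-C1 and C5-C6. The point at 1% of the stretch of the path in which the bonds change has an electronic energy at B3LYP-D3(BJ)/def2-SVP in the gas phase of 7.1 kcal/mol above the minimum at the reactant end of the path, with 2.67 Å for C8-C1 (bond order 0.05), 2.85 Å for C5-C6 (0.05).

Where does the transition state lie? The transition state lies at 44% of the stretch of the path in which the bonds change. The blind forecast that the transition state would be central does not hold: at the transition state the two forming bonds stand, on average, at 31% of their change in bond order; under 40% counts as early and over 60% as late, so it is early; the per cent of the stretch measures something else, the place on the way.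

How high is the climb to it? The calculation gives a 19.0 kcal/mol barrier at ωB97M-V/def2-TZVP//B3LYP-D3(BJ)/def2-SVP in the gas phase, in electronic energy, above the minimum at the reactant end of the path. Beside it stands a 14.2 kcal/mol barrier at B3LYP-D3(BJ)/def2-SVP in the gas phase, in electronic energy, above the minimum at the reactant end of the path. The blind forecast of 25.0 kcal/mol for the barrier in electronic energy above the minimum at the reactant end of the path at B3LYP-D3(BJ)/def2-SVP in the gas phase came out 10.8 kcal/mol too high.

Do C8-C1 and C5-C6 change together, or one after the other? C8-C1 is half changed at 59% of the stretch of the path in which the bonds change, and C5-C6 is half changed at 53% of that stretch. As for the sequence, the blind forecast that C8-C1 would change before C5-C6 along the path has these numbers leaning against it: they put C5-C6 ahead, though not by enough on every measure for a firm call. The forecast that the path would run in one stage holds: along the path the bonds change in one stage.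

Now look once more at C8-C1 and C5-C6. The point at 50% of the stretch of the path in which the bonds change has an electronic energy at B3LYP-D3(BJ)/def2-SVP in the gas phase of 13.6 kcal/mol above the minimum at the reactant end of the path, with 2.22 Å for C8-C1 (bond order 0.36), 2.21 Å for C5-C6 (0.45).

From the point at 50% of that stretch the energy has 56.0 kcal/mol yet to fall to the minimum at the product end of the path. The whole step carries a -42.4 kcal/mol reaction energy at B3LYP-D3(BJ)/def2-SVP in the gas phase, in electronic energy, between the minima at the two ends of the path.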